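Question: for the step `CC[C@H:4](C[CH:5]=[O:1])[OH:9]>>CC[C:4](C[CH2:5][OH:1])=[O:9]`, estimate from the structures alone the barrier, the look of the transition state and the lengths of the two breaking bonds there, and set each estimate against the calculation.

The forecaster reasoned that this would be an internal redox exchange between the alcohol carbon and the aldehyde carbon. It pictured H4 as a hydride handed from one carbon to the other, and it pictured H9 as a proton handed from one oxygen to the other. The forecaster thought that both hydrogens should shift in one event inside a six-membered arrangement of the reacting atoms. On the energy balance, the forecaster argued that a ketone should be better supported by its two alkyl neighbours than an aldehyde. It reasoned that the bias toward the product would therefore be small, so the transition state should be central. The forecaster assumed that the proton shift between the oxygens would be the easier of the two. It expected O9-H9 to be stretched but not broken, and it expected C4-H4 to be stretched further. For the height, the forecaster argued that a hydride handed between two carbons without any catalyst should be costly. It thought that the gap between the carbons would be long, and that the ring would suffer from its two hydrogen bridges.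

The drawn structures give the bookkeeping. The reactant is `CC[C@@H:4]([OH:9])C[CH:5]=[O:1]` and the product is `CC[C:4](=[O:9])C[CH2:5][OH:1]`. Four bonds to hydrogen are involved: C5-H4 forms, O1-H9 forms, C4-H4 breaks and O9-H9 breaks. Beside them, C4-O9 rises to a double bond and C5-O1 drops to a single bond. The reacting atoms C4, H4, C5, O1, H9 and O9 make up a ring of six.

The data set of Grambow, Pattanaik and Green gives the saddle point and the energies at B97-D3/def2-mSVP: electronic energies in the gas phase, each side as the set optimised it. Ours, at B3LYP-D3(BJ)/def2-SVP on the set's geometries, are the bond orders (Wiberg, IAO basis), the IAO charges and any energy named at that level. The set checked that the motion of the imaginary mode fits the bonds that change, and it reports no path followed down from the saddle point.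

The geometry comes next. The calculation gives C4-H4 measuring 1.11 Å in the reactant and O9-H9 measuring 0.98 Å. For the saddle point it gives 1.38 Å for C5-H4 and 1.41 Å for O1-H9 and 1.57 Å for C4-H4 and 1.10 Å for O9-H9 at the transition state. The bond orders describe the same picture, where the calculation gives a C4-H4 bond order of 0.34 and an O9-H9 bond order of 0.57. For the two new bonds it gives a C5-H4 bond order of 0.51 and an O1-H9 bond order of 0.29. On how far the two breaking bonds have come: C4-H4 has made 63% of its change in bond order, and O9-H9 has made 33% of its change in bond order. On the hydrogen at the carbons against the hydrogen at the oxygens: C4-H4 is further along than O9-H9 at the transition state, and C5-H4 is further along than O1-H9 at the transition state. Over all four bonds, the four forming and breaking bonds have made 45% of their change in bond order on average at the transition state. The calculation also gives a synchronicity of 0.81 at the transition state.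

What do the charges say about H4? The calculation gives H4 with a charge of 0.10 e in the reactant and C4 with a charge of 0.12 e. At the saddle point it gives H4 with a charge of 0.03 e at the transition state and C4 with a charge of 0.32 e.

Now the energies. The calculation gives a barrier of 48.7 kcal/mol above the reactant. For the balance of the two sides it gives a reaction energy that comes to -5.1 kcal/mol. For the back reaction it gives a reverse barrier above the product that comes to 53.8 kcal/mol.

The verdicts, item by item. On the look of the saddle point: the blind forecast that the transition state would be central holds: the saddle point is central. On the carbon-hydrogen bond that breaks: the blind forecast of 1.38 Å for C4-H4 at the transition state came out 0.19 Å too short. On the oxygen-hydrogen bond that breaks: the forecast of 1.15 Å for O9-H9 came out 0.05 Å too long, which counts as a hit. On the height: the blind forecast of 43.0 kcal/mol for the barrier came out 5.7 kcal/mol too low.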